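`FC(F)[C:3]([CH:1]=[C:2]=[O:6])=[O:4].[CH:5]#[CH:10]>>FC(F)[c:3]1[cH:1][c:2](=[O:6])[cH:10][cH:5][o:4]1`

`CC(=O)OC[C:3](=[O:4])[CH:1]=[C:2]=[O:6].[CH:5]#[CH:10]>>CC(=O)OC[c:3]1[o:4][cH:5][cH:10][c:2](=[O:6])[cH:1]1`

The two reactions drawn here belong to one class: read from left to right, each is a [4+2] cycloaddition of an alpha-oxoketene with an alkyne to a 4H-pyran-4-one.

The difluoromethyl member carries a difluoromethyl group on C3, where the acetoxymethyl member carries an acetoxymethyl group; the rest of the drawing is common to both. In each member C3 is a ketone carbon, doubly bonded to O4 and singly bonded to C1. C1 is doubly bonded to C2, and C2 is doubly bonded to O6, which makes up the ketene unit. The partner of each is ethyne, with C5 and C10 joined by a triple bond. Two bonds form: O4-C5 and C2-C10. No bond breaks outright as drawn. O4-C3 drops to a single bond, C1-C2 drops to a single bond, C5-C10 drops to a double bond, and C3-C1 rises to a double bond. C3 forms no new bond; it stands next to O4, an atom that gains a bond. In the difluoromethyl group, the carbon bonded to C3 bears two fluorine atoms and one hydrogen atom. In the acetoxymethyl group, a methylene carbon bonded to C3 bears the oxygen of an acetate ester. Each product is a pyranone, a six-membered ring of five carbon atoms and one oxygen atom. Its ring runs O4, C5, C10, C2, C1, C3, with O6 as the carbonyl oxygen on C2.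

For either member a barrier is the height above the separated molecules; gaps of 1.0 kcal/mol or less are left uncalled; the geometries come from B3LYP-D3(BJ)/def2-SVP for both levels; the barriers are told in electronic energy, in the gas phase. For the difluoromethyl member the barrier at B3LYP-D3(BJ)/def2-SVP is 14.1 kcal/mol, for the acetoxymethyl member it is 15.9 kcal/mol; the difluoromethyl member's is the lower by 1.8 kcal/mol. The difluoromethyl member's barrier stands at 17.5 kcal/mol and the acetoxymethyl member's at 18.8 kcal/mol at B3LYP-D3(BJ)/def2-TZVP; between the two lies a gap of 1.3 kcal/mol, the difluoromethyl member being the lower. The difluoromethyl member's barrier moves by +3.4 kcal/mol from B3LYP-D3(BJ)/def2-SVP to B3LYP-D3(BJ)/def2-TZVP, the acetoxymethyl member's by +2.9 kcal/mol; the gap, the acetoxymethyl member's barrier less the difluoromethyl member's, goes from +1.8 kcal/mol to +1.3 kcal/mol: a move of 0.5 kcal/mol. For the 299 pairs counted in this class, which 216 reactions make up, the median size of a barrier's move is 3.6 kcal/mol, that of a gap's move 0.3 kcal/mol; 0.6 kcal/mol or less holds for eight of ten gaps; of the 196 pairs whose gap is called at B3LYP-D3(BJ)/def2-SVP, the order is kept at B3LYP-D3(BJ)/def2-TZVP by 179, turned round by none and too close to call for 17; this pair is among those counted. As for a further pair of this class, the gap at B3LYP-D3(BJ)/def2-TZVP is usually found within 0.6 kcal/mol of the gap at B3LYP-D3(BJ)/def2-SVP; a barrier by itself moves by 3.6 kcal/mol in the median, at least twice as far as a gap (0.3 kcal/mol); the 0.6 kcal/mol comes from the spread of the gaps' moves and holds nothing of the error of either level. Here the gap moves by 0.5 kcal/mol and so lies within the 0.6 kcal/mol that eight of ten keep; the order of the two holds, with the difluoromethyl member the lower at B3LYP-D3(BJ)/def2-SVP as at B3LYP-D3(BJ)/def2-TZVP.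

How often such an estimate holds was counted on some computed cases of the class; for further cases it may hold less often.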